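How high is the barrier in `C[C:3]#[N+:2][CH2-:4].C[C:5]#[C:6]C(F)F>>C[C:3]1=[N:2][CH2:4][C:5](C)=[C:6]1C(F)F`, and what does its transition state look like?

The forecaster thought that the dipole in these structures was among the most reactive of its kind and, probably mistakenly, that its high frontier orbital sat on the carbanion end, C4; in a simple nitrile ylide that orbital is usually largest on the nitrile carbon, C3. Before we follow that thought, let us read the drawing. As drawn, from left to right, this step is a 1,3-dipolar cycloaddition of a nitrile ylide to an alkyne. Partner A is `[CH2-:4][N+:2]#[C:3]C`, which bears N2, C3 and C4, and partner B is `C[C:5]#[C:6]C(F)F`, which bears C5 and C6. Two bonds form, C3-C6 and C4-C5. The product holds a five-membered ring. In partner B, C5 carries a methyl group and C6 carries a difluoromethyl group. Partner A brings a methyl group on C3 and a methylene end at C4.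

Now back to the forecaster's line of thought. It reasoned that donation from partner A into partner B would control the step. The forecaster reasoned that the difluoromethyl group would activate the triple bond. With so reactive a dipole and so activated an alkyne, one would expect a low barrier above the complex. The forecaster argued that closing the ring would release a great deal of energy, and it concluded that the transition state should be early with both forming bonds still long. Between those two bonds it expected a difference. C5 was thought to be the electron-poor end of the triple bond, so C4 should reach for it and give the shorter forming bond. C3 was thought to be the weaker nucleophilic end, though it is probably the stronger, and the difluoromethyl group on C6 should hold C3-C6 back as the longer one.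

With those expectations on the table, we can open the calculation. One convention comes before any energy: barriers are counted from the complex of the two partners; unless something else is named they are given in electronic energy with zero-point energy, in the gas phase, at ωB97M-V/def2-TZVP//B3LYP-D3(BJ)/def2-SVP. The climb is the natural thing to ask about. On the geometries optimised at B3LYP-D3(BJ)/def2-SVP, the saddle point's and those of the minima on both sides, the barrier in electronic energy with zero-point energy above the complex of the two partners in the gas phase comes to 7.4 kcal/mol at B3LYP-D3(BJ)/def2-SVP, 7.9 kcal/mol at M06-2X/6-311+G(d,p), 9.2 kcal/mol at ωB97X-D/def2-SVP, 10.3 kcal/mol at ωB97X-D/def2-TZVP and 8.9 kcal/mol at ωB97M-V/def2-TZVP. The blind forecast of 7.0 kcal/mol for the barrier in electronic energy with zero-point energy above the complex of the two partners at ωB97M-V/def2-TZVP//B3LYP-D3(BJ)/def2-SVP in the gas phase was 1.9 kcal/mol too low, which counts as a hit. Beyond the pass lies the ring, and the step comes with a reaction energy of -90.4 kcal/mol in electronic energy with zero-point energy between the minima at the two ends of the path at ωB97M-V/def2-TZVP//B3LYP-D3(BJ)/def2-SVP in the gas phase. What of a surrounding medium? Going from the gas phase to the SMD (solvation model based on density) continuum model of acetonitrile at B3LYP-D3(BJ)/def2-SVP, in electronic energy, raises the barrier, counted from the complex of the two partners, by 1.2 kcal/mol. Going from the gas phase to the SMD (solvation model based on density) continuum model of toluene at B3LYP-D3(BJ)/def2-SVP, in electronic energy, moves the barrier, counted from the complex of the two partners, by 0.8 kcal/mol, which counts as about the same.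

Now the geometry of the saddle point. Take the bond to C6: the optimised structure has a C3-C6 distance of 2.41 Å at the transition state. The forecast of 2.60 Å for C3-C6 was 0.19 Å too long. For the bond to C5, the saddle point has a C4-C5 distance of 2.63 Å. The forecast of 2.22 Å for C4-C5 was 0.41 Å too short. C4-C5 at the transition state, 2.63 Å, is longer than C3-C6, 2.41 Å. The forecast that C4-C5 would be the shorter forming bond does not hold. Where the path finishes, the ring bonds stand at a C3-C6 distance of 1.49 Å at the product end of the path and a C4-C5 distance of 1.51 Å.

Bond orders give a second view, and here bond orders are Wiberg bond orders in the IAO basis and charges are IAO charges, at B3LYP-D3(BJ)/def2-SVP. The two new bonds appear with C3-C6 with a bond order of 0.18 at the transition state and C4-C5 with a bond order of 0.17. Two bonds inside the partners belong here as well: C6-C5 with a bond order of 2.57 and C4-N2 with a bond order of 1.46. The path runs in one stage, and along the path C4-C5 and C3-C6 change together. How far have the new bonds come? C3-C6 has covered 17% of the way to its product bond order at the transition state, and C4-C5 has covered 17% of the way to its product bond order. On average the two forming bonds stand at 17% of their change in bond order. The blind forecast that the transition state would be early holds: this is an early transition state.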